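Where does the moving hydrogen stand at the transition state of this step, nearer the atom it leaves or nearer the atom that takes it? The reaction as drawn is `[nH]1c2ccccc2nc1[CH2:4]Nc1c(Cl)cc(Cl)cc1.c1c2c(ccc1)C(=O)[N:3]([O:8])C2=O>>c12ccccc2[nH]c(n1)[CH:4]Nc1c(Cl)cc(Cl)cc1.c1cccc2C(=O)[N:3](C(c12)=O)[OH:8]`. As drawn, the step is a hydrogen atom transfer to the phthalimide N-oxyl radical. In the substrate, C4 carries two hydrogens, one of them H4. C4 also bears the amine nitrogen, which holds the dichlorophenyl ring, and the benzimidazole ring. The phthalimide oxyl has a five-membered imide ring fused to a benzene ring. N3 stands in that ring between two carbonyl groups, and O8 on N3 bears the unpaired electron. One bond forms, H4-O8, and one breaks, C4-H4. In the products, C4 carries a single hydrogen and the unpaired electron, and O8 carries the former H4. Three questions are open. How far apart do H4 and its two neighbours stand at the saddle point? What happens to N3-O8, a bond drawn single on both sides of the arrow? And what does it cost to take H4 from a carbon flanked by these two groups?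

The transition state has lengths of 1.28 Å for H4-O8 and 1.28 Å for C4-H4 in the transition structure. Beside these stand a C4-H4 distance of 1.09 Å in the path's first minimum and an H4-O8 distance of 0.99 Å in the path's last minimum. The N3-O8 bond shows N3-O8 at 1.25 Å in the path's first minimum, an N3-O8 distance of 1.32 Å at the saddle and an N3-O8 distance of 1.36 Å in the path's last minimum.

Now the energies. For these, numbers mean gas-phase free energy (low modes after Grimme, 298 K, 1 atm), measured from the two partners' complex. Both energies and geometries rest on OrbMol v2, which is a neural network potential. The potential stands in for ωB97M-V with def2-TZVPD. A small network trained on like steps at the potential's target DFT level corrected each electronic energy. This step has a barrier that comes to 16.1 kcal/mol. Where does it finish? Its balance is a -4.9 kcal/mol reaction energy, between the two end minima, the products lying together as one complex. Only one starting conformer and arrangement of the partners was followed. Not drawn is a hydrogen bond at the end, from the former H4 to a ring nitrogen (two bonds from C4). The thermal terms come from the uncorrected potential.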